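Read the labels in `C[C:5]([CH3:6])=[CH:4]/[C:9](C)=[N:3]/c1ccc(Br)cc1>>C[C:5](=[CH2:6])/[CH:4]=[C:9](/C)[NH:3]c1ccc(Br)cc1`: H6-N3 forms and H6-C6 breaks. Now follow the skeleton between those two atoms. C6-C5 rises to a double bond and C4-C9 rises to a double bond, while C5-C4 drops to a single bond and C9-N3 drops to a single bond. You can trace all of this on the drawing alone, with one hydrogen leaving carbon C6 and ending on nitrogen N3.

The step drawn here, read from left to right, is a [1,5] sigmatropic shift of hydrogen from a methyl group, cis to the imine carbon and facing the lone pair of nitrogen, to the nitrogen of a 1-azadiene, giving a dienamine.

How high is the saddle point between these two ends? And when you quote a figure for it, what exactly are you quoting? One saddle point carries several barriers, all of them correct, and each answers a slightly different question. We need a convention to start from: the setting, unless another is named: electronic energy, ωB97M-V/def2-TZVP//B3LYP-D3(BJ)/def2-SVP, the gas phase, with a barrier measured from the reactant at its lowest located minimum.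

Begin with the bare electronic energy, where the step faces a barrier of 29.1 kcal/mol in electronic energy above the reactant at its lowest located minimum at ωB97M-V/def2-TZVP//B3LYP-D3(BJ)/def2-SVP in the gas phase.

What comes next? Vibration. Zero-point energy is the vibrational energy that a molecule keeps even in its lowest vibrational state. Include it, and the step has a barrier of 26.3 kcal/mol in electronic energy with zero-point energy above the reactant at its lowest located minimum at ωB97M-V/def2-TZVP//B3LYP-D3(BJ)/def2-SVP in the gas phase. Take enthalpy as the next kind of energy, and you have a barrier of 25.7 kcal/mol in enthalpy above the reactant at its lowest located minimum at ωB97M-V/def2-TZVP//B3LYP-D3(BJ)/def2-SVP in the gas phase.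

Then comes free energy. With the harmonic treatment, the calculation arrives at a barrier of 27.3 kcal/mol in free energy (harmonic, 1 atm) above the reactant at its lowest located minimum at ωB97M-V/def2-TZVP//B3LYP-D3(BJ)/def2-SVP in the gas phase. Treat the low modes after Grimme, and you are looking at a barrier of 26.9 kcal/mol in free energy (low modes after Grimme, 1 atm) above the reactant at its lowest located minimum at ωB97M-V/def2-TZVP//B3LYP-D3(BJ)/def2-SVP in the gas phase.

What about the standard state? Return to the harmonic treatment and change that one choice, and the step has a barrier of 27.3 kcal/mol in free energy (harmonic, 1 M) above the reactant at its lowest located minimum at ωB97M-V/def2-TZVP//B3LYP-D3(BJ)/def2-SVP in the gas phase. With the low modes after Grimme on that standard state, you reach a barrier of 26.9 kcal/mol in free energy (low modes after Grimme, 1 M) above the reactant at its lowest located minimum at ωB97M-V/def2-TZVP//B3LYP-D3(BJ)/def2-SVP in the gas phase. Ask the same thing on the level of the geometries, and the barrier, counted from the reactant at its lowest located minimum, falls by 2.2 kcal/mol when free energy (low modes after Grimme, 1 M) takes the place of electronic energy at B3LYP-D3(BJ)/def2-SVP in the gas phase.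

From where is all of this counted? One molecule reacts here, and every barrier so far starts from the zero named in our convention. The path has a starting point of its own, though: the minimum at its reactant end. Counted from there, the step has a barrier of 29.1 kcal/mol in electronic energy above the minimum at the reactant end of the path at ωB97M-V/def2-TZVP//B3LYP-D3(BJ)/def2-SVP in the gas phase.

Where does the step lead, once the hydrogen is on N3 in `C=C(C)/C=C(/C)Nc1ccc(Br)cc1`? The step has a reaction energy that comes to 3.8 kcal/mol in electronic energy between the minima at the two ends of the path at B3LYP-D3(BJ)/def2-SVP in the gas phase. The path shows a reaction energy that comes to 5.2 kcal/mol in electronic energy between the minima at the two ends of the path at ωB97M-V/def2-TZVP//B3LYP-D3(BJ)/def2-SVP in the gas phase.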